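In the diazo ketone `CC(C)C[C@H:8](C)[C:9](=O)[CH:1]=[N+:2]=[N-:7]`, the carbonyl carbon C9 has a neighbour on each side. On one side stands C8, a stereocentre that carries a hydrogen, a methyl group and an isobutyl group. On the other stands C1, which carries one hydrogen and the diazo unit, with N2 formally positive and N7 formally negative. The products as drawn are the ketene `CC(C)C[C@H:8](C)[CH:1]=[C:9]=O` and dinitrogen, `[N:2]#[N:7]`. To get from one side to the other, C8 has to move from C9 to C1: C8-C9 breaks and C8-C1 forms. In the same step C1-N2 breaks, N2-N7 rises to a triple bond as N2 and N7 leave as dinitrogen, and C9-C1 rises to a double bond.

The saddle point of this step and the minima on both sides were optimised at B3LYP-D3(BJ)/def2-SVP. The energies of those structures were then taken again as single points at three further levels. How high is the barrier at each level, what reaction energy goes with it, and how large is each shift? What follows is electronic energy at B3LYP-D3(BJ)/def2-SVP in the gas phase wherever nothing else is named, with each barrier counted from the reactant at its lowest located minimum. For this rearrangement the calculation finds a barrier of 42.6 kcal/mol in electronic energy above the reactant at its lowest located minimum at B3LYP-D3(BJ)/def2-SVP in the gas phase. The step also carries a -21.9 kcal/mol reaction energy in electronic energy between the separate, relaxed molecules of the two sides at B3LYP-D3(BJ)/def2-SVP in the gas phase.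

What comes out when the basis set stays and the functional changes? The answer for this saddle point is a barrier of 47.0 kcal/mol in electronic energy above the reactant at its lowest located minimum at PBE0-D3(BJ)/def2-SVP//B3LYP-D3(BJ)/def2-SVP in the gas phase. The same structures yield a -19.0 kcal/mol reaction energy in electronic energy between the separate, relaxed molecules of the two sides at PBE0-D3(BJ)/def2-SVP//B3LYP-D3(BJ)/def2-SVP in the gas phase. Set against B3LYP-D3(BJ)/def2-SVP, PBE0-D3(BJ)/def2-SVP//B3LYP-D3(BJ)/def2-SVP raises the barrier, counted from the reactant at its lowest located minimum, by 4.4 kcal/mol, both in electronic energy in the gas phase.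

The next level has a basis set of its own. Here the step comes out with a barrier of 39.1 kcal/mol in electronic energy above the reactant at its lowest located minimum at B3LYP/6-31G(d)//B3LYP-D3(BJ)/def2-SVP in the gas phase. Its energy change is a -26.8 kcal/mol reaction energy in electronic energy between the separate, relaxed molecules of the two sides at B3LYP/6-31G(d)//B3LYP-D3(BJ)/def2-SVP in the gas phase. Set against B3LYP-D3(BJ)/def2-SVP, B3LYP/6-31G(d)//B3LYP-D3(BJ)/def2-SVP lowers the barrier, counted from the reactant at its lowest located minimum, by 3.5 kcal/mol, both in electronic energy in the gas phase.

There remains a level whose functional and basis set both differ from those of the optimisation. For the rearrangement it assigns a barrier of 38.1 kcal/mol in electronic energy above the reactant at its lowest located minimum at ωB97X-D/def2-TZVP//B3LYP-D3(BJ)/def2-SVP in the gas phase. Beside that barrier stands a -31.3 kcal/mol reaction energy in electronic energy between the separate, relaxed molecules of the two sides at ωB97X-D/def2-TZVP//B3LYP-D3(BJ)/def2-SVP in the gas phase. Set against B3LYP-D3(BJ)/def2-SVP, ωB97X-D/def2-TZVP//B3LYP-D3(BJ)/def2-SVP lowers the barrier, counted from the reactant at its lowest located minimum, by 4.6 kcal/mol, both in electronic energy in the gas phase.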